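A: Start with the open chain `C[C:5](/[N:8]=[CH:3]\[C:6](N)=[CH2:1])=[N:7]\O`. C1 is a terminal methylene carbon, doubly bonded to C6, and C6 carries an amino group. C3 bears one hydrogen and sits between C6 and N8. C5 carries a methyl group, and N7 carries a hydroxyl group.

B: And the product?

A: It is `C[C:5]1=[N:8][CH:3]=[C:6](N)[CH2:1][N:7]1O`. C1-N7 forms, and the atoms C1, C6, C3, N8, C5 and N7 make a ring of six. C6-C1 drops to a single bond, while C6-C3 rises to a double bond. C3-N8 drops to a single bond, C5-N8 rises to a double bond, and C5-N7 drops to a single bond. No bond breaks.

B: What would one expect from the drawing alone?

A: The forecaster reasoned that this is a six-electron ring closure of a triene chain holding two nitrogen atoms. It reasoned that the amino group on C6 should push electron density onto C1, which should then attack N7 readily. The forecaster argued that this polarization should bring the barrier below that of an all-carbon chain. Against that, it reasoned that the closure should cost conjugation and that the pull toward the product should be weak.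

B: And the position of the transition state?

A: The forecaster pictured a single new bond closing over a long distance, with both ends pyramidalizing, and so expected a transition state midway between the two ends. It thought that the path should hold no hidden second event, since nothing else forms or breaks.

B: Conventions, then we walk the path.

A: On energies, unless something else is named, an energy here is an electronic energy at B3LYP-D3(BJ)/def2-SVP in the gas phase, and a barrier is counted from the minimum at the reactant end of the path. On bonding, the bond orders are of Wiberg's kind, in the IAO basis.

B: Where do C1 and N7 stand at the start of the stretch?

A: The calculation gives this much: 2% into the stretch of the path in which the bonds change, the electronic energy at B3LYP-D3(BJ)/def2-SVP in the gas phase stands at 9.4 kcal/mol above the minimum at the reactant end of the path; C1-N7 is 2.54 Å long (bond order 0.08).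

B: Where does the top come?

A: By the calculation, the transition state comes at 47% of the stretch of the path in which the bonds change. On its position: the blind forecast that the transition state would be central does not hold: judged by how far the bond changes have come, the transition state is early.

B: How high is it?

A: The calculation gives an 18.1 kcal/mol barrier in electronic energy above the minimum at the reactant end of the path at B3LYP-D3(BJ)/def2-SVP in the gas phase. The second level, on the same geometry, gives a 22.4 kcal/mol barrier in electronic energy above the minimum at the reactant end of the path at ωB97M-V/def2-TZVP//B3LYP-D3(BJ)/def2-SVP in the gas phase.

B: Against the guess?

A: On the height: the blind forecast of 22.0 kcal/mol for the barrier in electronic energy above the minimum at the reactant end of the path at B3LYP-D3(BJ)/def2-SVP in the gas phase came out 3.9 kcal/mol too high.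

B: Now look at the new bond beyond the top.

A: By the calculation, C1-N7 is half changed at 54% of the stretch of the path in which the bonds change. Further on, 73% into the stretch of the path in which the bonds change, the electronic energy at B3LYP-D3(BJ)/def2-SVP in the gas phase stands at 10.0 kcal/mol above the minimum at the reactant end of the path; C1-N7 is 1.75 Å long (bond order 0.77).

B: Does anything happen separately from the ring closure?

A: On the course of the path: the blind forecast that the path would run in one stage holds: along the path the bonds change in one stage.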